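How high is the barrier to turning one ring past the other in this molecule? The drawing gives the starting point: `N#[C:10][c:2]1cc([N+](=O)[O-])c[cH:8][c:6]1-[n:9]1[cH:1]nc2c(N)nc[n:3][c:7]21`. The moving part is the bond N9-C6, which joins N9 of a five-membered ring to C6 of a benzene ring. The five-membered ring is fused at C7 to a six-membered ring that holds N3 and carries an amino group, while the benzene ring carries a nitro group para to C6. No bond forms or breaks: this is the passage of two joined aromatic rings through one plane. The labels on the drawing mark the atoms to follow through the turn. Of the four atoms beside the axis, C1 bears a hydrogen, C7 belongs to a fused ring, C8 bears a hydrogen and C2 bears a cyano group. The results below come from a calculation on this structure, and a forecast made from the drawing precedes them. Geometries and energies were computed with OrbMol v2, a neural network potential.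

The forecaster saw one real collision in the flat form, H1 against the cyano carbon on C2, and judged it mild, the cyano group being thin and the outer bonds being able to splay a little in the plane. On the other edge, H8 was expected to sit near the lone pair of N3 and make a weak attractive contact. The nitro group, aided by the cyano group, made the benzene ring strongly electron-poor, and the forecaster reasoned that this ring drew the lone pair of N9 towards itself, a reward for flatness that offset part of the strain. The wide outer angles of the five-membered ring seemed to ease the contacts further. The minimum was therefore placed clearly twisted yet short of perpendicular, where the repulsion between H1 and the cyano group balanced conjugation and the contact of H8 with N3. Passing through the flat form was judged to cost only a little, well under what a bulkier ortho group would demand.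

The potential's training target was ωB97M-V/def2-TZVPD, which it reproduces approximately. The path was followed from the outset across the top to the finish, with the torsion about N9-C6 as its coordinate. All is gas phase and electronic energy, with the first minimum as the zero. Turning the rings past each other requires a climb of 2.9 kcal/mol to the saddle point. Only one starting conformer was followed. The end lies at 0.0 kcal/mol against the start, which counts as level. At the top C7 faces C8 and C1 faces C2. A second flat form, C7 beside C2, was left out. The angles describe the motion itself. The twist of one ring against the other reads 0° at the top, against about 40° at the outset and about 40° at the finish. The dihedral angle C7-N9-C6-C2 is 180° at the top. The contacts at the top lie on opposite edges of the molecule. Where C7 passes C8, N3···H8 closes to 2.08 Å at the top. Where C1 passes C2, the nearest approach is H1···C10 at 2.22 Å. The remaining geometry concerns the joining bond and its neighbouring angle. At the top the angle N9-C6-C2 comes to 124°; it is 121° at the outset and 121° at the finish. N9-C6 is 1.41 Å at all three points. The forecast can now be read against these results. For the barrier the guess was 2.6 kcal/mol, 0.3 kcal/mol too low. The forecast of 47° for the twist at the start was about 7° too wide.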